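Bonds to make and break in `COC[S@:6](C)=O.C[C:5](=[O:8])[O:7][OH:1]>>COC[S@:6](C)(=O)=[O:1].C[C:5]([OH:8])=[O:7]`: S6-O1 and H1-O8 form, O1-H1 and O1-O7 break. As drawn, from left to right, this step is an oxidation of a sulfoxide to a sulfone by a peracid. The barrier is computed for the neutral sulfoxide and the neutral peracid in the gas phase, so it gives no rate, and this step alone does not show how a sulfoxide compares with its sulfide. Notes on the partners, for later. In the sulfoxide, S6 carries a methyl group, a methoxymethyl group and one oxide oxygen. The peracid is peracetic acid: C5 carries a methyl group, a double bond to O8 and a single bond to O7, and the chain runs on from O7 through O1 to H1. O1 is the end oxygen of that chain, and it is the atom that passes to sulfur. H1 goes elsewhere: it lands on O8, the carbonyl oxygen of the same molecule. Inside the acid part, C5-O8 drops to a single bond and O7-C5 rises to a double bond. New in the products: O1 as a second oxide oxygen on S6 of the sulfone, and O8 as the hydroxyl oxygen of acetic acid, bearing H1, with O7 as its carbonyl oxygen. Counted from the separated molecules: electronic energies, gas phase, geometries from B3LYP-D3(BJ)/def2-SVP throughout. From B3LYP-D3(BJ)/def2-SVP to ωB97M-V/def2-TZVP this step's barrier goes from 4.7 kcal/mol to 17.7 kcal/mol: by +13.0 kcal/mol. The 44 steps of its class computed alike show +11.9 kcal/mol in the median for that change, eight of ten between +11.0 kcal/mol and +13.0 kcal/mol: this step lies at the upper edge of that span. Take the barrier at B3LYP-D3(BJ)/def2-SVP of a next step computed alike and add the median of its class; the barrier at ωB97M-V/def2-TZVP should lie within 1.1 kcal/mol of that: of the steps counted, eight of ten or more bear that out. With nothing added this step's barriers at B3LYP-D3(BJ)/def2-SVP and at ωB97M-V/def2-TZVP lie 13.0 kcal/mol apart; the class's median added gives a sum of 16.6 kcal/mol, 1.1 kcal/mol away: within the allowance. This step belongs to the 44 steps counted.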